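Two bonds have to be made in `C[C:8]1=[N+:3]([O-:9])CCC1.c1cc(C[C:4]#[CH:1])co1>>C[C@@:8]12CCC[N:3]1[O:9][CH:1]=[C:4]2Cc1ccoc1`: C8-C4 forms, and O9-C1 forms. No bond is lost outright. C8-N3, a double bond on the left, drops to a single bond. C4-C1 is a triple bond on the left and a double bond on the right.

The structures say which atoms meet. C8 carries a methyl group and stands in a five-membered ring with N3. N3 bears the formal plus charge and O9 the formal minus charge. C4 carries a methylene group that leads to a second five-membered ring, one with an oxygen in it, and C1 is the alkyne end that bears a hydrogen. On the right both formal charges are gone, and N3, O9, C1, C4 and C8 stand in a new ring of five atoms, fused to the old ring along C8-N3.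

As drawn, from left to right, this step is a 1,3-dipolar cycloaddition of a nitrone to an alkyne.

Where does the path between these two sides pass? The saddle point and the minima on both sides were optimised at B3LYP-D3(BJ)/def2-SVP. At the saddle point the reacting atoms form a ring of five atoms. Every other level in this account is a single point on those structures.

Two questions stay open. How high is the barrier at the level of the geometry? And how far does that number differ at each of the three other levels?

Unless something else is named, barriers are counted from the separated molecules and given in electronic energy, in the gas phase, at B3LYP-D3(BJ)/def2-SVP. Counted that way, the calculation arrives at a barrier that comes to 8.9 kcal/mol in electronic energy above the separated molecules at B3LYP-D3(BJ)/def2-SVP in the gas phase.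

Now the single points. The three levels share one functional, and they can be taken one basis set after another. The first of them brings a barrier that comes to 10.4 kcal/mol in electronic energy above the separated molecules at M06-2X/6-31G(d)//B3LYP-D3(BJ)/def2-SVP in the gas phase. Next comes a barrier that comes to 13.1 kcal/mol in electronic energy above the separated molecules at M06-2X/6-311+G(d,p)//B3LYP-D3(BJ)/def2-SVP in the gas phase. The third single point yields a barrier that comes to 15.5 kcal/mol in electronic energy above the separated molecules at M06-2X/def2-TZVP//B3LYP-D3(BJ)/def2-SVP in the gas phase.

What about the two ends of the step, the product set against the two reactants? For the level of the geometry, the calculation reaches a reaction energy that comes to -46.4 kcal/mol in electronic energy between the separate, relaxed molecules of the two sides at B3LYP-D3(BJ)/def2-SVP in the gas phase. The first single point brings a reaction energy that comes to -52.2 kcal/mol in electronic energy between the separate, relaxed molecules of the two sides at M06-2X/6-31G(d)//B3LYP-D3(BJ)/def2-SVP in the gas phase. Next comes a reaction energy that comes to -45.9 kcal/mol in electronic energy between the separate, relaxed molecules of the two sides at M06-2X/6-311+G(d,p)//B3LYP-D3(BJ)/def2-SVP in the gas phase. The third single point yields a reaction energy that comes to -43.6 kcal/mol in electronic energy between the separate, relaxed molecules of the two sides at M06-2X/def2-TZVP//B3LYP-D3(BJ)/def2-SVP in the gas phase.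

How far does each single-point barrier stand from the barrier of the level of the geometry? The order of the levels stays as it was.

From B3LYP-D3(BJ)/def2-SVP to M06-2X/6-31G(d)//B3LYP-D3(BJ)/def2-SVP the barrier, counted from the separated molecules, rises by 1.5 kcal/mol; both barriers are in electronic energy in the gas phase.

For the next basis set, from B3LYP-D3(BJ)/def2-SVP to M06-2X/6-311+G(d,p)//B3LYP-D3(BJ)/def2-SVP the barrier, counted from the separated molecules, rises by 4.2 kcal/mol; both barriers are in electronic energy in the gas phase.

And for the third, from B3LYP-D3(BJ)/def2-SVP to M06-2X/def2-TZVP//B3LYP-D3(BJ)/def2-SVP the barrier, counted from the separated molecules, rises by 6.6 kcal/mol; both barriers are in electronic energy in the gas phase.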